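Question: how high is the barrier of the step `CC(C)(C)[S@H+:2][SiH2-:3]>>CC(C)(C)[S:2][SiH3:3]`, and which number does "the barrier" stand for?

On the left, S2 carries a tert-butyl group, H2 and a positive formal charge. Its neighbour Si3 carries two hydrogens and a negative formal charge. On the right, S2 is neutral and bears the tert-butyl group and Si3, while Si3 is neutral and bears three hydrogens, the former H2 among them. The tert-butyl group appears unchanged on both sides. Two bonds must change: S2-H2 breaks and Si3-H2 forms, in the same step. The step drawn here, read from left to right, is a shift of a hydrogen from sulfur to silicon in the Lewis adduct of a silylene with a single thiol molecule, the second half of the insertion into the S-H bond, computed in the gas phase.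

One saddle point can be quoted as several numbers, each correct, so an answer has to state which energy, zero, level and medium belong to its number. Three questions are open. How high does the saddle point lie above the reactant? What becomes of that height at other levels on the same geometries? What becomes of it once a continuum solvent is present?

One convention covers the energies of this answer: unless the sentence names something else, read every energy as electronic energy at ωB97M-V/def2-TZVP on geometries from B3LYP-D3(BJ)/def2-SVP in the gas phase and every barrier as measured from the reactant at its lowest located minimum. The computed path has a barrier that comes to 21.9 kcal/mol in electronic energy above the reactant at its lowest located minimum at ωB97M-V/def2-TZVP//B3LYP-D3(BJ)/def2-SVP in the gas phase.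

Now the level of theory, with the structures held in place. On the geometries optimised at B3LYP-D3(BJ)/def2-SVP, the saddle point's and those of the minima on both sides, the barrier in electronic energy above the reactant at its lowest located minimum in the gas phase comes to 18.4 kcal/mol at B3LYP-D3(BJ)/def2-SVP, 19.9 kcal/mol at B3LYP/6-31G(d), 21.7 kcal/mol at M06-2X/6-31G(d), 19.1 kcal/mol at PBE0-D3(BJ)/def2-TZVP and 21.9 kcal/mol at ωB97M-V/def2-TZVP.

How does each of three of these values stand against the level of the geometries themselves? With B3LYP-D3(BJ)/def2-SVP as the reference, B3LYP/6-31G(d)//B3LYP-D3(BJ)/def2-SVP gives a barrier, counted from the reactant at its lowest located minimum, that is 1.5 kcal/mol higher, in electronic energy in the gas phase. In the same comparison, with B3LYP-D3(BJ)/def2-SVP as the reference, M06-2X/6-31G(d)//B3LYP-D3(BJ)/def2-SVP gives a barrier, counted from the reactant at its lowest located minimum, that is 3.3 kcal/mol higher, in electronic energy in the gas phase. Next, with B3LYP-D3(BJ)/def2-SVP as the reference, PBE0-D3(BJ)/def2-TZVP//B3LYP-D3(BJ)/def2-SVP moves the barrier, counted from the reactant at its lowest located minimum, by no more than 0.7 kcal/mol, in electronic energy in the gas phase: the two values count as about the same.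

The solvent comes last, and two solvents enter here, each through two models. Going from the gas phase to a conductor-like polarizable continuum model of acetonitrile at B3LYP-D3(BJ)/def2-SVP, in electronic energy, raises the barrier, counted from the reactant at its lowest located minimum, by 4.2 kcal/mol, and going from the gas phase to the SMD (solvation model based on density) continuum model of acetonitrile at B3LYP-D3(BJ)/def2-SVP, in electronic energy, raises the barrier, counted from the reactant at its lowest located minimum, by 3.9 kcal/mol. For the second solvent, going from the gas phase to a conductor-like polarizable continuum model of toluene at B3LYP-D3(BJ)/def2-SVP, in electronic energy, raises the barrier, counted from the reactant at its lowest located minimum, by 2.2 kcal/mol, and going from the gas phase to the SMD (solvation model based on density) continuum model of toluene at B3LYP-D3(BJ)/def2-SVP, in electronic energy, raises the barrier, counted from the reactant at its lowest located minimum, by 1.7 kcal/mol.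

Where does the step lead, once the former H2 sits on Si3? The calculation assigns the step a reaction energy of -41.9 kcal/mol in electronic energy between the minima at the two ends of the path at B3LYP-D3(BJ)/def2-SVP in the gas phase. The path has a reaction energy of -43.7 kcal/mol in electronic energy between the minima at the two ends of the path at ωB97M-V/def2-TZVP//B3LYP-D3(BJ)/def2-SVP in the gas phase.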